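`CC(=O)OC[C:1](COC/[CH:3]=[CH:4]/[CH:7]=[CH2:8])=[CH2:2]`

C1 carries two groups besides its double bond to the methylene end C2: the acetoxymethyl group and the methylene of an ether tether. That tether runs through its oxygen and a second methylene to C3, which bears one hydrogen and opens a diene running C3, C4, C7, C8, with C8 as a methylene end. The step as drawn is `CC(=O)OC[C:1](COC/[CH:3]=[CH:4]/[CH:7]=[CH2:8])=[CH2:2]>>CC(=O)OC[C@@:1]12COC[C@@H:3]1[CH:4]=[CH:7][CH2:8][CH2:2]2`. The step drawn here, read from left to right, is an intramolecular Diels-Alder reaction. Two bonds form, C8-C2 and C3-C1. C2-C1 drops to a single bond, C4-C3 drops to a single bond, C8-C7 drops to a single bond, and C7-C4 rises to a double bond. The product holds a six-membered carbocycle fused to a five-membered ring that contains the ether oxygen.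

The forecaster reasoned that neither partner would gain from electronic activation. It argued that the barrier would be the normal cost of joining two unactivated carbon partners plus some cost from the short tether and from C1 becoming a quaternary center. The forecaster expected the two new bonds to form in a single stage through one transition state, with no intermediate. It reasoned that the tether should pull C3 and C1 together, so C3-C1 should change before C8-C2. A transition state between unactivated partners should sit midway between the two ends of the path.

Barriers are counted from the minimum at the reactant end of the path; unless something else is named they are given in electronic energy, in the gas phase, at B3LYP-D3(BJ)/def2-SVP. Bond orders are Wiberg bond orders in the IAO basis. The pairs to watch along the path are C8 with C2 and C3 with C1. At 1% of the stretch of the path in which the bonds change the electronic energy at B3LYP-D3(BJ)/def2-SVP in the gas phase is 8.0 kcal/mol above the minimum at the reactant end of the path, with C8-C2 at 2.72 Å (bond order 0.07), C3-C1 at 2.68 Å (0.05). Where does the transition state lie? The transition state comes at 43% of the stretch of the path in which the bonds change. The blind forecast that the transition state would be central does not hold: judged by how far the bond changes have come, the transition state is early. The calculation gives a barrier in electronic energy above the minimum at the reactant end of the path at B3LYP-D3(BJ)/def2-SVP in the gas phase that comes to 16.7 kcal/mol. Beside it stands a barrier in electronic energy above the minimum at the reactant end of the path at ωB97M-V/def2-TZVP//B3LYP-D3(BJ)/def2-SVP in the gas phase that comes to 21.9 kcal/mol. For the height of the climb, the blind forecast of 23.0 kcal/mol for the barrier in electronic energy above the minimum at the reactant end of the path at B3LYP-D3(BJ)/def2-SVP in the gas phase lies 6.3 kcal/mol over the calculated value.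

In what sequence do C8-C2 and C3-C1 change? C8-C2 reaches half of its change at 50% of the stretch of the path in which the bonds change, and C3-C1 reaches half of its change at 57% of that stretch. The blind forecast that C3-C1 would change before C8-C2 along the path has the numbers leaning against it: they put C8-C2 ahead, though not by enough on every measure for a firm call. As for the course of the path, the forecast that the path would run in one stage holds: the path runs in one stage. The same two pairs can be read once more on the far side of the saddle point. At 98% of the stretch of the path in which the bonds change the electronic energy at B3LYP-D3(BJ)/def2-SVP in the gas phase is 23.7 kcal/mol below the minimum at the reactant end of the path, with C8-C2 at 1.58 Å (bond order 0.98), C3-C1 at 1.76 Å (0.88). At 98% of that stretch the path is not yet at its end: the energy there lies 17.2 kcal/mol above the minimum at the product end of the path. The step has a -40.9 kcal/mol reaction energy in electronic energy between the minima at the two ends of the path at B3LYP-D3(BJ)/def2-SVP in the gas phase.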